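Picture the forecaster's first thought on seeing this step, `F/[CH:8]=[CH:6]/[CH:1]=[CH:9]/CCC/[CH:3]=[CH:7]/Cl>>F[C@@H:8]1[CH:6]=[CH:1][C@@H:9]2CCC[C@H:3]2[C@@H:7]1Cl`: here a diene should close on an alkene in the same chain. Before we follow that thought, read the drawing with me. C8 carries the fluorine and C7 carries the chlorine. The diene runs from C8 through C6 and C1 to C9. A chain of three methylene carbons joins C9 to C3, and C3 is doubly bonded to C7. What has to change? Two bonds form, C8-C7 and C9-C3. C6-C1 rises to a double bond, while C8-C6, C1-C9 and C7-C3 each drop to a single bond. In the product you find a six-membered ring sharing an edge with a five-membered ring. As drawn, from left to right, this step is an intramolecular Diels-Alder reaction. On this path the ring fusion at the transition state is trans.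

Now put yourself in the forecaster's place, with only these structures in front of you. How high should the barrier be? The forecaster reasoned that fluorine would raise the electron density at C8 slightly, which is probably mistaken, since fluorine pulls density from its own carbon and donates instead to C6 and C9. It thought that chlorine would lower the alkene orbital energy slightly. It judged the pairing nearly neutral, and it expected no strong push between the two partners. The barrier should therefore resemble that of an unactivated diene on a short tether, raised a little by the trans ring fusion.

And the two forming bonds? The forecaster reasoned that the tether would hold C9 close to C3, so C9-C3 should run ahead and be the shorter bond. It expected C8-C7 to lag, since fluorine and chlorine would repel each other there. What of the look of the transition state as a whole? The forecaster concluded that both forming bonds would still be far from their final lengths. It pictured a transition state that would be central, neither early nor late.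

So let us open the calculation, and start at the saddle point. The optimised structure has a C8-C7 distance of 2.29 Å at the transition state. The forecast of 2.45 Å for C8-C7 came out 0.16 Å too long. Its partner in the new ring comes in with a C9-C3 distance of 2.19 Å. The forecast of 2.20 Å for C9-C3 came out 0.01 Å too long, which counts as a hit. C8-C7 at the transition state, 2.29 Å, is longer than C9-C3, 2.19 Å. For scale, compare the product, with a C8-C7 distance of 1.55 Å at the product end of the path and a C9-C3 distance of 1.55 Å.

Lengths are one measure, and bonding is another. For what comes next, charges are IAO charges and bond orders are Wiberg bond orders in the IAO basis, at B3LYP-D3(BJ)/def2-SVP. At the saddle point you read a C8-C7 bond order of 0.33 at the transition state and a C9-C3 bond order of 0.36. The old framework shows a C6-C1 bond order of 1.37, a C8-C6 bond order of 1.47 and a C1-C9 bond order of 1.47. The alkene bond carries a C7-C3 bond order of 1.49. How far have the new bonds come, then? C8-C7 stands at 34% of its change in bond order, and C9-C3 stands at 37% of its change in bond order. On average the two forming bonds stand at 35% of their change in bond order. At the transition state, C9-C3 and C8-C7 are about equally far along. The blind forecast that the transition state would be central does not hold: this is an early transition state. What does the path look like between its ends? The path has a single stage, and along the path C9-C3 and C8-C7 change together.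

Take a quick look at the two carbons of the tethered bond. C9 has -0.13 e on C9 at the reactant end of the path and -0.10 e on C9 at the transition state. C3 has -0.13 e on C3 at the reactant end of the path and -0.13 e on C3 at the transition state.

That leaves the energies. For these, unless something else is named, barriers are counted from the reactant at its lowest located minimum and given in electronic energy, in the gas phase, at PBE0-D3(BJ)/def2-TZVP//B3LYP-D3(BJ)/def2-SVP. Across the whole step, the calculation arrives at a -37.2 kcal/mol reaction energy between the reactant and the product, each at its lowest located minimum, in electronic energy at PBE0-D3(BJ)/def2-TZVP//B3LYP-D3(BJ)/def2-SVP in the gas phase. Does a continuum medium change the climb? The barrier, counted from the reactant at its lowest located minimum, moves by 0.2 kcal/mol on the way from the gas phase into the SMD (solvation model based on density) continuum model of toluene, at B3LYP-D3(BJ)/def2-SVP, in electronic energy: the two values count as about the same. At the other end of the solvent range, the barrier, counted from the reactant at its lowest located minimum, moves by 0.8 kcal/mol on the way from the gas phase into the SMD (solvation model based on density) continuum model of acetonitrile, at B3LYP-D3(BJ)/def2-SVP, in electronic energy: the two values count as about the same. And what does the choice of method do to the height? With the saddle point and the minima on both sides kept as optimised at B3LYP-D3(BJ)/def2-SVP, the barrier in electronic energy above the reactant at its lowest located minimum in the gas phase comes to 25.8 kcal/mol at B3LYP-D3(BJ)/def2-SVP, 33.1 kcal/mol at B3LYP/6-31G(d), 23.8 kcal/mol at PBE0-D3(BJ)/def2-SVP, 30.4 kcal/mol at ωB97M-V/def2-TZVP and 26.1 kcal/mol at PBE0-D3(BJ)/def2-TZVP. The blind forecast of 28.0 kcal/mol for the barrier in electronic energy above the reactant at its lowest located minimum at PBE0-D3(BJ)/def2-TZVP//B3LYP-D3(BJ)/def2-SVP in the gas phase came out 1.9 kcal/mol too high, which counts as a hit.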